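`C[Si](C)(C)Cc1ccc[c:8]([N:4]=[N+:9]=[N-:5])[n:6]1`

Look at the drawing before you think about energies. The azide group hangs on C8 through N4, with N9 in the middle and N5 at the free end. Next to C8 sits the ring nitrogen N6, and the other ring neighbour of N6 is a carbon that carries a trimethylsilylmethyl group. Here is the step as drawn: `C[Si](C)(C)Cc1ccc[c:8]([N:4]=[N+:9]=[N-:5])[n:6]1>>C[Si](C)(C)Cc1ccc[c:8]2[n:4][n:9][n:5][n:6]12`. The step drawn here, read from left to right, is an azide-tetrazole ring closure. What must change? The bond N6-N5 forms, and that is the one new bond. The product carries a five-membered ring fused to the six-membered ring.

What would you expect from these structures alone? The forecaster reasoned that the cost would lie in bending the azide and bringing N5 within bonding distance of N6. It reasoned that the trimethylsilylmethyl group would act as a donor and shave a little off the climb. The forecaster expected its methylene group to end up close to N5 in the product, and that closeness should add a little back. The forecaster also expected the fused product to lie slightly below the open azide, with that same closeness reducing the preference.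

How high is the climb, then? For everything below, the level is ωB97M-V/def2-TZVP//B3LYP-D3(BJ)/def2-SVP in the gas phase and the energies are given in electronic energy, unless something else is named; a barrier is counted from the reactant at its lowest located minimum. The calculation gives a barrier in electronic energy above the reactant at its lowest located minimum at ωB97M-V/def2-TZVP//B3LYP-D3(BJ)/def2-SVP in the gas phase that comes to 18.9 kcal/mol. The blind forecast of 22.0 kcal/mol for the barrier in electronic energy above the reactant at its lowest located minimum at ωB97M-V/def2-TZVP//B3LYP-D3(BJ)/def2-SVP in the gas phase came out 3.1 kcal/mol too high.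

Now ask from where you are counting. The path offers a starting point of its own, and there you meet a barrier in electronic energy above the minimum at the reactant end of the path at ωB97M-V/def2-TZVP//B3LYP-D3(BJ)/def2-SVP in the gas phase that comes to 18.9 kcal/mol.

What happens if you keep the geometries and swap the method? On the geometries optimised at B3LYP-D3(BJ)/def2-SVP, the saddle point's and those of the minima on both sides, the barrier in electronic energy above the reactant at its lowest located minimum in the gas phase comes to 19.1 kcal/mol at B3LYP-D3(BJ)/def2-SVP, 17.5 kcal/mol at B3LYP/6-31G(d), 19.5 kcal/mol at PBE0-D3(BJ)/def2-SVP, 20.6 kcal/mol at ωB97X-D/def2-SVP and 18.9 kcal/mol at ωB97M-V/def2-TZVP. Now hold each against the level of the geometries. Going from B3LYP-D3(BJ)/def2-SVP to B3LYP/6-31G(d)//B3LYP-D3(BJ)/def2-SVP, in electronic energy in the gas phase, lowers the barrier, counted from the reactant at its lowest located minimum, by 1.6 kcal/mol. Next, going from B3LYP-D3(BJ)/def2-SVP to PBE0-D3(BJ)/def2-SVP//B3LYP-D3(BJ)/def2-SVP, in electronic energy in the gas phase, moves the barrier, counted from the reactant at its lowest located minimum, by 0.4 kcal/mol, which counts as about the same. Finally, going from B3LYP-D3(BJ)/def2-SVP to ωB97X-D/def2-SVP//B3LYP-D3(BJ)/def2-SVP, in electronic energy in the gas phase, raises the barrier, counted from the reactant at its lowest located minimum, by 1.5 kcal/mol.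

Where does the step lead? The step has a reaction energy in electronic energy between the minima at the two ends of the path at ωB97M-V/def2-TZVP//B3LYP-D3(BJ)/def2-SVP in the gas phase that comes to -6.8 kcal/mol. It also shows a reaction energy in electronic energy between the separate, relaxed molecules of the two sides at ωB97M-V/def2-TZVP//B3LYP-D3(BJ)/def2-SVP in the gas phase that comes to -6.8 kcal/mol. You also find a reaction energy in electronic energy between the minima at the two ends of the path at B3LYP-D3(BJ)/def2-SVP in the gas phase that comes to -1.4 kcal/mol. The blind forecast of -3.0 kcal/mol for the reaction energy in electronic energy between the separate, relaxed molecules of the two sides at ωB97M-V/def2-TZVP//B3LYP-D3(BJ)/def2-SVP in the gas phase came out 3.8 kcal/mol too high.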